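I start with what is drawn. The (trimethylsilyl)methyl member is `C[Si](C)(C)C[N+:2]([C-:8](C)[CH:3]=[CH2:1])=[CH2:9]`. The 2-chlorophenyl member is `C[C-:8]([CH:3]=[CH2:1])[N+:2](c1ccccc1Cl)=[CH2:9]`. I read the skeleton they share. C8 carries a methyl group and a vinyl arm that ends in C1. C8 bears a formal negative charge and N2 a formal positive charge. N2 is double-bonded to C9, a methylene end. I fix the group on N2 as the one change: a (trimethylsilyl)methyl group in one member, a 2-chlorophenyl group in the other.

Now the step as drawn: `C[Si](C)(C)C[N+:2]([C-:8](C)[CH:3]=[CH2:1])=[CH2:9]>>C[Si](C)(C)C[N:2]1[C:8](C)=[CH:3][CH2:1][CH2:9]1`. C9-C1 forms. The product `C[C:8]1=[CH:3][CH2:1][CH2:9][N:2]1C[Si](C)(C)C` holds a five-membered ring. C8-C3 rises to a double bond. N2-C9 drops to a single bond. C3-C1 drops to a single bond. No bond to N2 forms or breaks. I place the changed group on N2, next to C9, an atom that gains a bond.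

Two questions are open for me. What does this change on N2 do to the barrier? Where does each member end up?

I take the barrier now, and I need its terms. The level is ωB97M-V/def2-TZVP//B3LYP-D3(BJ)/def2-SVP in the gas phase, the energies are given in electronic energy and a barrier is counted from the reactant at its lowest located minimum, unless something else is named. On that footing, from the (trimethylsilyl)methyl member to the 2-chlorophenyl member the barrier in electronic energy above the reactant at its lowest located minimum at ωB97M-V/def2-TZVP//B3LYP-D3(BJ)/def2-SVP in the gas phase goes down by 1.4 kcal/mol, from 11.3 kcal/mol to 9.9 kcal/mol.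

Next I look at each transition state. My attention goes to C9-C1, the new bond, with C9 bonded directly to N2. How far has it come in each member? Bond orders are Wiberg bond orders in the IAO basis, at B3LYP-D3(BJ)/def2-SVP. In the calculation, the share of its change in bond order that C9-C1 has made at the transition state of the (trimethylsilyl)methyl member, 30%, and that at the transition state of the 2-chlorophenyl member, 28%, are about the same. I place both members on the path as well: the transition state is early in both members.

Now the far end of the step, the closed ring. I compare the two members there: the reaction energy in electronic energy between the reactant and the product, each at its lowest located minimum at ωB97M-V/def2-TZVP//B3LYP-D3(BJ)/def2-SVP in the gas phase for the 2-chlorophenyl member, -47.8 kcal/mol, is lower than that for the (trimethylsilyl)methyl member, -43.5 kcal/mol.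

I go back to the barrier for a second reading: the barrier in electronic energy above the reactant at its lowest located minimum at B3LYP-D3(BJ)/def2-SVP in the gas phase for the (trimethylsilyl)methyl member, 12.9 kcal/mol, is higher than that for the 2-chlorophenyl member, 11.5 kcal/mol.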